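`Cc1ccc(-[c:5]2[n:7][n:3](C3CC3)[c:9](=O)[o:2]2)cc1`

A: C5 carries the methylphenyl ring and sits between N7 and O2. N3 carries the cyclopropyl group, and C9 carries the carbonyl oxygen. The ring of the reactant has five members. Read as drawn, the step is `Cc1ccc(-[c:5]2[n:7][n:3](C3CC3)[c:9](=O)[o:2]2)cc1>>Cc1ccc([C:5]#[N+:7][N-:3]C2CC2)cc1.O=[C:9]=[O:2]`.

B: Which bonds break?

A: C5-O2 and N3-C9, both in the ring. As drawn, from left to right, this step is a loss of carbon dioxide from a 1,3,4-oxadiazol-2(3H)-one to a nitrile imine.

B: What would one expect from the structures alone?

A: The forecaster reasoned that no new bond between the fragments would repay the cost of the two breaks. It expected a late transition state that would resemble the separating fragments.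

B: And which bond should give way first?

A: The forecaster thought N3-C9 would be protected by the lone pair on N3 delocalizing into the carbonyl at C9. It expected C5-O2 to lengthen first, since the aryl ring and the lone pair on N7 should stabilize the positive character growing at C5.

B: Would both breaks share one stretch of the path?

A: The forecaster concluded that N3-C9 would rupture only once the carbon-oxygen bond was largely gone. That should give a path in two stages.

B: And the height of the climb?

A: The forecaster argued that the barrier would have to pay for a costly dipole and for the lost stabilization of the ring.

B: Now to the calculation. On what terms do we read it?

A: The level is B3LYP-D3(BJ)/def2-SVP in the gas phase, the energies are given in electronic energy and a barrier is counted from the minimum at the reactant end of the path, unless something else is named. Likewise, by bond order is meant the Wiberg bond order in the IAO basis.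

B: Take C5-O2 and N3-C9 on the climb. Where do they stand?

A: At 24% of the stretch of the path in which the bonds change, the electronic energy at B3LYP-D3(BJ)/def2-SVP in the gas phase is 42.0 kcal/mol above the minimum at the reactant end of the path, with C5-O2 at 1.94 Å (bond order 0.58), N3-C9 at 1.46 Å (0.94).

B: Where does the transition state lie?

A: The transition state comes at 54% of the stretch of the path in which the bonds change. The blind forecast that the transition state would be late holds: judged by how far the bond changes have come at the transition state, 69% on average (under 40% early, over 60% late), the transition state is late; the per cent of the stretch says where it lies on the way, which is another measure.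

B: How high is the barrier?

A: The calculation gives a barrier that comes to 60.4 kcal/mol in electronic energy above the minimum at the reactant end of the path at ωB97M-V/def2-TZVP//B3LYP-D3(BJ)/def2-SVP in the gas phase. The path itself has a barrier that comes to 54.6 kcal/mol in electronic energy above the minimum at the reactant end of the path at B3LYP-D3(BJ)/def2-SVP in the gas phase. The blind forecast of 42.0 kcal/mol for the barrier in electronic energy above the minimum at the reactant end of the path at B3LYP-D3(BJ)/def2-SVP in the gas phase proved 12.6 kcal/mol too low.

B: Do C5-O2 and N3-C9 change together or one after the other?

A: The blind forecast that C5-O2 would change before N3-C9 along the path holds: along the path N3-C9 lags behind C5-O2. C5-O2 has made half of its change by 26% of the stretch of the path in which the bonds change, while N3-C9 has made half of its change by 56% of that stretch.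

B: And how many stages does the path run in?

A: The blind forecast that the path would run in two stages does not hold: along the path the bonds change in one stage.

B: What do C5-O2 and N3-C9 show further on?

A: At 97% of the stretch of the path in which the bonds change, the electronic energy at B3LYP-D3(BJ)/def2-SVP in the gas phase is 48.6 kcal/mol above the minimum at the reactant end of the path, with C5-O2 at 2.96 Å (bond order 0.01), N3-C9 at 2.22 Å (0.14). At 97% of that stretch the path is not yet at its end: the energy there lies 7.1 kcal/mol above the minimum at the product end of the path. The step carries a reaction energy of 41.5 kcal/mol in electronic energy between the minima at the two ends of the path at B3LYP-D3(BJ)/def2-SVP in the gas phase.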